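`C/[N+:6]([O-:1])=[CH:7]/c1ccc(F)cc1.C[C:3]#[CH:4]`

Nothing about this reaction is taken on trust here; each claim waits for its number. Start with the ring in which the bonds change. It has five atoms: O1, N6 and C7 come from `C/[N+:6]([O-:1])=[CH:7]/c1ccc(F)cc1`, and C3 and C4 come from `C[C:3]#[CH:4]`. In the drawn structures N6 carries a formal positive charge and a methyl group, O1 carries the negative charge, and C7 bears a hydrogen and the fluorophenyl ring. In the alkyne, C3 holds the methyl group and C4 holds the hydrogen.

The product is `C[N:6]1[O:1][CH:4]=[C:3](C)[C@H:7]1c1ccc(F)cc1`. Reading one drawing against the other gives the list of changes. C7-C3 forms. O1-C4 forms. C7-N6 drops to a single bond. C3-C4, drawn triple at the start, is drawn double at the end. With these changes the five atoms are closed into a ring, and C7 becomes a stereocentre.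

A sceptic can take that much from the drawings and nothing beyond it. What remains open? Where along the path does the transition state lie? How high is it? Does the path pass through one stage or through several? How far have the two new bonds come at the top?

To speak of how far a bond has come, a measure has to be fixed: the charges are IAO charges and the bond orders are of Wiberg's kind, in the IAO basis. To speak of heights, a convention has to be fixed as well: energies are given in electronic energy at B3LYP-D3(BJ)/def2-SVP in the gas phase, unless something else is named, and a barrier is counted from the complex of the two partners.

The shape of the path is the question to settle at the outset, and at this level the path runs in one stage. Then there is a single top to look for. The things to look at there are the two gaps that must close, from C7 to C3 and from O1 to C4, each with its bond order. The calculation finds that at 41% of the stretch of the path in which the bonds change the energy at B3LYP-D3(BJ)/def2-SVP is 19.7 kcal/mol, with C7-C3 at 2.22 Å (bond order 0.33), O1-C4 at 2.03 Å (0.37). On the place of the top, the transition state comes at 41% of the stretch of the path in which the bonds change, and this is an early transition state. On the two new bonds, at the transition state, O1-C4 and C7-C3 are about equally far along.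

One level of theory is one witness, and a height deserves a second. The path's own level gives a barrier of 19.7 kcal/mol in electronic energy above the complex of the two partners at B3LYP-D3(BJ)/def2-SVP in the gas phase, and a single-point energy on the same geometries gives a barrier of 24.0 kcal/mol in electronic energy above the complex of the two partners at M06-2X/def2-TZVP//B3LYP-D3(BJ)/def2-SVP in the gas phase.

What does the far side of the top look like? The same two distances and the same two bond orders are the things to follow, now at a point toward the product end of the stretch, along with the energy counted from the same zero. There the calculation finds that at 77% of the stretch of the path in which the bonds change the energy at B3LYP-D3(BJ)/def2-SVP is -4.5 kcal/mol, with C7-C3 at 1.80 Å (bond order 0.79), O1-C4 at 1.66 Å (0.82).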